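Notes for later, one step, one saddle point. The forecaster could see the structures, the bonds that change, the level and the medium; it could see no number from the calculation.

The step as drawn: `Cl[C:7]1=[CH:5][CH:6]=[CH:2]C1.CCC[CH:9]=[O:3]>>CCC[C@@H:9]1[C@@H:2]2C[C@@:7](Cl)([CH:5]=[CH:6]2)[O:3]1`.

As drawn, from left to right, this step is a hetero-Diels-Alder reaction of a diene with a heterodienophile.

Partner A is `Cl[C:7]1=[CH:5][CH:6]=[CH:2]C1`, which bears C2, C5, C6 and C7, and partner B is `CCC[CH:9]=[O:3]`, which bears O3 and C9. Partner A is a five-membered ring with double bonds C5-C7 and C2-C6, and C7 carries the chlorine. In partner B, C9 carries the propyl chain and O3 is the carbonyl oxygen. Two bonds form, C2-C9 and C7-O3. C9-O3 drops to a single bond, and so do C5-C7 and C2-C6, while C6-C5 rises to a double bond.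

Now the forecast. The forecaster reasoned that partner B would be a poor dienophile. It thought the carbonyl pi bond would be strong and unactivated. It argued that the oxygen end would be a weak partner for a carbon terminus. The forecaster thought the chlorine on C7 would pull electron density from the diene and would give the pairing no help. From all that it concluded that the climb would be hard. The forecaster expected C2-C9 to form ahead of C7-O3. It pictured C2-C9 as the shorter contact at the transition state, and it pictured the oxygen as still loosely engaged. It reasoned that the barrier and the energy of the product would make the transition state central.

Start with the height of the climb. Energies are given in enthalpy at ωB97M-V/def2-TZVP//B3LYP-D3(BJ)/def2-SVP in the gas phase and a barrier is counted from the separated molecules, unless something else is named. The calculation gives a 23.7 kcal/mol barrier above the separated molecules, in enthalpy at ωB97M-V/def2-TZVP//B3LYP-D3(BJ)/def2-SVP in the gas phase. The blind forecast of 27.0 kcal/mol for the barrier in enthalpy above the separated molecules at ωB97M-V/def2-TZVP//B3LYP-D3(BJ)/def2-SVP in the gas phase lies 3.3 kcal/mol over the calculated value. The balance of the whole step is a reaction energy that comes to -8.8 kcal/mol between the separate, relaxed molecules of the two sides, in enthalpy at ωB97M-V/def2-TZVP//B3LYP-D3(BJ)/def2-SVP in the gas phase.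

On to the geometry, on the exo path, where the reacting atoms make a ring of six atoms. The path runs in one stage, through a saddle point with a single imaginary frequency of 512i cm-1. The optimised structure has a C2-C9 distance of 1.93 Å at the transition state. The forecast of 2.05 Å for C2-C9 is 0.12 Å longer than the calculated value and counts as a hit. The finished bond comes to a C2-C9 distance of 1.57 Å at the product end of the path. The oxygen contact stands at a C7-O3 distance of 2.12 Å at the transition state. The forecast of 2.38 Å for C7-O3 is 0.26 Å longer than the calculated value. Once closed, that bond has a C7-O3 distance of 1.44 Å at the product end of the path. In the motion across the saddle, C2-C9 makes up 74% of the stretching of the two forming bonds in the imaginary mode, and C7-O3 makes up 26% of the stretching of the two forming bonds in the imaginary mode.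

Next the electrons. The gap from the HOMO of partner A to the LUMO of partner B at B3LYP-D3(BJ)/def2-SVP, 5.3 eV, is smaller than the gap from the HOMO of partner B to the LUMO of partner A at B3LYP-D3(BJ)/def2-SVP, 6.0 eV. By bond order is meant the Wiberg bond order in the IAO basis, by charge the IAO charge, at B3LYP-D3(BJ)/def2-SVP. Charge flow at the saddle point: partner A has given up 0.26 e of charge at the transition state, and partner B has taken up 0.26 e of charge at the transition state. O3 carries a charge of -0.39 e on O3 at the reactant end of the path, then a charge of -0.50 e on O3 at the transition state.

Last question: how far has each new bond come? The saddle point has a C2-C9 bond order of 0.53 and a C7-O3 bond order of 0.29. C2-C9 has covered 56% of the way to its product bond order, and C7-O3 has covered 31% of the way to its product bond order. C2-C9 is further along than C7-O3 at the transition state, with a synchronicity of 0.72 at the transition state. On average the two forming bonds stand at 44% of their change in bond order at the transition state. The blind forecast that the transition state would be central holds: this is a central transition state.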